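`[Au+:2]<-1(<-[C:5](c2c([NH2:4])nc(nc2)-c2ccncc2)#[C:3]1C)<-[C:1]1N(C=CN1c1c(C(C)C)cccc1C(C)C)c1c(C(C)C)cccc1C(C)C`

Both sides of the step share the C1-Au2 bond, the pyrimidine ring with its pyridyl group, and the methyl group on C3.

`[Au+:2]<-1(<-[C:5](c2c([NH2:4])nc(nc2)-c2ccncc2)#[C:3]1C)<-[C:1]1N(C=CN1c1c(C(C)C)cccc1C(C)C)c1c(C(C)C)cccc1C(C)C>>[Au:2](<-[C:1]1N(C=CN1c1c(C(C)C)cccc1C(C)C)c1c(C(C)C)cccc1C(C)C)[C:5]1c2c([NH2+:4][C:3]=1C)nc(-c1ccncc1)nc2`

The step is the attack of an ortho heteroatom on an aryl alkyne bound to gold. Arrows in the drawing mark ligand atoms that lend electrons to the metal, and neighbouring carbons with arrows are held side-on as one unit. At the start Au2 bears a bis(diisopropylphenyl) imidazolylidene carbene, and the same metal holds the alkyne C5-C3 side-on; after the step, Au2 holds C5 alone by a single bond. The amino nitrogen N4 sits on the pyrimidine carbon next to the one bearing the alkyne, and after the step a five-membered ring contains N4, C3 and C5. As the drawing has it, C3-N4 forms, and Au2-C3 breaks. A neural network potential named OrbMol v2 yielded structures and energies. The system is a singly charged cation, treated without a counterion.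

The forecaster saw the structures, the type of step, the method and a remark on the start, but no number. The forecaster took the carbene for a strong donor and mostly a spectator, and it judged that the cationic gold still pulled electron density from the side-on alkyne, slipping to a firm single bond at C5 and leaving C3 exposed. It judged N4 a weak nucleophile, its lone pair delocalised into an electron-poor pyrimidine and forced out of that conjugation on the way to an ammonium centre. It also reasoned that closing the ring onto the far alkyne carbon demanded considerable bending of the rigid arylalkyne. It weighed the methyl group on C3 as modest hindrance but also as a help in carrying positive charge, and it expected a moderate barrier, higher than for a simple aniline. The forecaster reasoned that the new carbon-nitrogen bond and the vinyl gold bond relieved no charge, that the charge stayed localised on an acidic ammonium, and that the side-on hold was lost, and it committed to an uphill step. From that uphill course it judged the saddle point fairly late, with the new bond well advanced and C3 largely detached from gold.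

OrbMol v2 approximates ωB97M-V/def2-TZVPD; a small network taught at this level on like steps corrected the electronic energies. Zero-point energy is left out of the electronic energies. Barriers count from the first minimum, in gas-phase electronic energy, where nothing else is named. The path passes through a saddle point 21.7 kcal/mol above the start in electronic energy. The path began from a single starting conformer. For the barrier in electronic energy the guess was 19.0 kcal/mol, 2.7 kcal/mol too low. The second minimum sits 3.4 kcal/mol above the first in electronic energy. The same profile leaves 18.3 kcal/mol in electronic energy for the reverse step. The guess for the end minus the start in electronic energy, 8.0 kcal/mol, lay 4.6 kcal/mol too high. Thermal terms come from the uncorrected potential. The free-energy profile gives a barrier that comes to 24.2 kcal/mol in free energy (298 K, one atmosphere, low modes after Grimme). In free energy at 298 K the end lies at 9.5 kcal/mol against the start.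

Among the distances, C3-N4 runs from 2.23 Å at the transition state to 1.52 Å after the step. The guess for C3-N4 at the saddle point, 1.90 Å, came out 0.33 Å too short. Au2-C3 passes from 2.25 Å before the step to 2.81 Å in the transition structure and to 3.08 Å after the step. For Au2-C3 at the saddle point the guess stood at 2.90 Å, 0.09 Å too long. Before the step Au2-C5 is 2.24 Å, at the saddle point 2.07 Å, after the step 2.04 Å. C5-C3 is 1.23 Å before the step, 1.27 Å in the transition structure and 1.34 Å after the step. At the saddle point the angle Au2-C5-C3 comes to 112°; it is 75° before the step and 131° after the step. The angle C1-Au2-C5 is 172° at the saddle point and 174° after the step.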